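Formaldehyde `C=O` has two hydrogens on its carbonyl carbon and no other group, and the imine `C=NC` has a methyl group on its nitrogen and a methylene end at the other terminus of its carbon-nitrogen double bond. The step as drawn is `[O:8]=[CH2:7].C=[N:1][CH3:9]>>C=[N:1][CH2:7][O:8][CH3:9]`. Its class: steps of two public data sets, computed anew, in which bonds between the same elements form, break and change their order in the same pattern. In the labelled drawing, C7 is the carbonyl carbon and O8 its oxygen, while N1 is the imine nitrogen and C9 the carbon of its methyl group. C7 carries two hydrogens and a double bond to O8, and O8 has no further substituent. N1 has two neighbours as drawn: the unlabelled methylene carbon, joined by a double bond, and C9, joined by a single bond. C9 carries three hydrogens. Both molecules are neutral, and none of the four reacting atoms has a formal charge as drawn. Two bonds form and one breaks in this step. C7-N1 forms, joining the carbonyl carbon to the imine nitrogen. C9-O8 forms, giving the oxygen a methyl group. C9-N1 breaks, and the methyl group leaves the nitrogen. C7-O8 drops to a single bond. At the saddle point, N1, C7, O8 and C9 form a ring of four atoms. The double bond from N1 to the unlabelled methylene carbon stands on both sides of the arrow, and every hydrogen stays on its carbon. The product `C=[N:1][CH2:7][O:8][CH3:9]` has a new methoxy group on C7, which now bears N1, O8 and two hydrogens, and N1 now bears C7 in place of C9. Gas phase, electronic energies, barriers from the separated molecules; the geometries come from B3LYP-D3(BJ)/def2-SVP. At B3LYP/def2-SVP this step's barrier is 62.6 kcal/mol, at B3LYP-D3(BJ)/def2-SVP 59.2 kcal/mol: a move by -3.4 kcal/mol. For that change the class's median is -5.4 kcal/mol over 121 steps computed alike; eight of ten lie between -7.3 kcal/mol and -4.1 kcal/mol; this step lies over the upper end of that span. In eight of ten or more of these steps the class's median, added to the barrier at B3LYP/def2-SVP, gave the barrier at B3LYP-D3(BJ)/def2-SVP to within 1.9 kcal/mol: on a next step of the class computed alike allow for that much. This step's own sum, 57.2 kcal/mol, misses its barrier at B3LYP-D3(BJ)/def2-SVP by 2.0 kcal/mol: more than the allowance; taken as it is, the barrier at B3LYP/def2-SVP misses that at B3LYP-D3(BJ)/def2-SVP by 3.4 kcal/mol; this step is itself among the 121 steps counted.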